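`C[Si](C)(C)O/[C:8]([CH:6]=[CH2:5])=[CH:7]/[CH:3]=[CH:9]\[CH3:4]>>C[Si](C)(C)O[C:8](=[CH:6]/[CH3:5])/[CH:7]=[CH:3]\[CH:9]=[CH2:4]`

`Oc1ccc(/[C:8]([CH:6]=[CH2:5])=[CH:7]/[CH:3]=[CH:9]\[CH3:4])cc1>>Oc1ccc([C:8](=[CH:6]/[CH3:5])/[CH:7]=[CH:3]\[CH:9]=[CH2:4])cc1`

As drawn, from left to right, either reaction is a [1,7]-sigmatropic hydrogen shift.

Both the trimethylsiloxy member and the 4-hydroxyphenyl member are built on one open chain of seven carbons, which reads from end to end as C5, C6, C8, C7, C3, C9, C4. The chain carries three double bonds in alternation, C6-C5, C7-C8 and C9-C3, with a methylene end at C5 and a methyl end at C4. In both reactions H4-C4 breaks and H4-C5 forms, so H4 passes from one end of the chain to the other. In the same step C6-C5, C7-C8 and C9-C3 drop to single bonds, and C8-C6, C3-C7 and C4-C9 rise to double bonds.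

The one group that is changed stands on C8. In the trimethylsiloxy member, an oxygen joins C8 to a silicon bearing three methyl groups. In the 4-hydroxyphenyl member, C8 is bonded directly to a benzene ring with a hydroxyl group at the ring position opposite C8. C8 keeps its three neighbours and has no bond to H4 at either end of the reaction. C6 stands between C8 and C5, and C7, C3 and C9 stand between C8 and C4. Each product is an open triene with its group still on C8, now with a methyl end at C5 and a methylene end at C4.

Gaps of 1.0 kcal/mol or less are left uncalled; the energies in both media rest on the geometries optimised in the gas phase; electronic energy and the level B3LYP-D3(BJ)/def2-SVP apply to every barrier here; for either member a barrier is the height above the reactant at its lowest located minimum.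

For the trimethylsiloxy member the barrier in the gas phase is 24.7 kcal/mol, for the 4-hydroxyphenyl member it is 21.8 kcal/mol; between the two lies a gap of 2.9 kcal/mol, the 4-hydroxyphenyl member being the lower.

In a conductor-like polarizable continuum model of acetonitrile the barrier is 25.2 kcal/mol for the trimethylsiloxy member and 22.2 kcal/mol for the 4-hydroxyphenyl member; the 4-hydroxyphenyl member's is the lower by 3.0 kcal/mol.

Between the gas phase and the conductor-like model of acetonitrile the two barriers move by +0.5 kcal/mol (the trimethylsiloxy member) and +0.4 kcal/mol (the 4-hydroxyphenyl member); with its sign, as the 4-hydroxyphenyl member's barrier less the trimethylsiloxy member's, the gap reads -2.9 kcal/mol and then -3.0 kcal/mol: a move of 0.1 kcal/mol.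

Taking the counted pairs of the class together, 164 pairs of 66 reactions, a barrier's move has a median size of 0.5 kcal/mol, a gap's move one of 0.1 kcal/mol, and eight of ten gaps move by no more than 0.5 kcal/mol; counted over the 102 pairs whose gap is called in the gas phase: the same order in the conductor-like model of acetonitrile in 95, the other order in none, too close to call in 7; the count takes in this pair too.

Where a further pair of the class comes in, the gap in the gas phase stands for the gap in the conductor-like model of acetonitrile, give or take 0.5 kcal/mol in eight cases of ten; against a gap's 0.1 kcal/mol, a barrier's own median move is 0.5 kcal/mol: twice as much or more; none of these numbers says how accurate the continuum model is.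

For this pair the gap's move is 0.1 kcal/mol: within the 0.5 kcal/mol that covers eight cases of ten; the pair's order holds: the 4-hydroxyphenyl member has the lower barrier in the gas phase and in the conductor-like model of acetonitrile.

How often such an estimate holds was counted on some computed cases of the class; for further cases it may hold less often.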